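On the left of `[CH:7]#[N+:1][NH-:6].CC(=O)O[CH:9]=[CH2:5]>>CC(=O)O[C@@H:9]1[NH:6][N:1]=[CH:7][CH2:5]1`, hydrogen alone sits on C7 and N6, the two ends of a three-atom chain, while the alkene bears an acetoxy group on C9 and no group beyond its hydrogens on C5. As drawn, from left to right, this step is a 1,3-dipolar cycloaddition of a nitrile imine to an alkene. The nitrile imine `[CH:7]#[N+:1][NH-:6]` is an open chain of three heavy atoms: C7 carries one hydrogen and is joined to N1 by a triple bond, N1 bears the formal positive charge, and N6, at the other end, bears one hydrogen and the formal negative charge. It has no substituent beyond these two hydrogens. The alkene `[CH2:5]=[CH:9]OC(C)=O` has its double bond between C5 and C9. C5 is a methylene end with two hydrogens; C9 carries one hydrogen and the ester oxygen, through which an acetyl group is attached. That oxygen and the acetyl group stand outside the bonds that change. Two bonds form: C7-C5 joins the carbon of the nitrile imine to the methylene end, and N6-C9 joins its hydrogen-bearing nitrogen to the carbon that holds the ester oxygen. In the same step, C7-N1 drops to a double bond and C5-C9 drops to a single bond. The formal charges on N1 and N6 are absent from the product as drawn. The product `CC(=O)O[C@H:9]1[CH2:5][CH:7]=[N:1][NH:6]1` holds a new five-membered ring with a carbon-nitrogen double bond in it. C9 is now a stereocentre bearing hydrogen, the ester oxygen and N6; C7 has one hydrogen, C5 two, N6 one and N1 none. In this class two molecules meet at the saddle point; level, geometries and harmonic frequencies: B3LYP-D3(BJ)/def2-SVP, gas phase; both barriers count from the separated molecules. Zero-point energy is what a molecule's vibrations keep at absolute zero; a barrier takes in its change from starting point to saddle point. A correction of +1.3 kcal/mol leads from 4.2 kcal/mol in electronic energy to 5.5 kcal/mol with zero-point energy. In the 176 reactions counted for this class the median correction is +1.4 kcal/mol, four in five from +0.8 kcal/mol to +1.6 kcal/mol. A margin of 0.6 kcal/mol around the electronic barrier plus 1.4 kcal/mol took in at least four in five of these reactions: keep it for a further reaction. For this reaction the sum is 5.6 kcal/mol, the computed barrier 5.5 kcal/mol: a gap of 0.1 kcal/mol, inside the margin.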